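`c1csc([C:8]#[N+:2][O-:7])c1.CO/[CH:3]=[CH:9]/C`

Two substituents stand directly on the reacting carbons of the alkene: a methoxy group on C3 and a methyl group on C9. In the other partner, C8 carries a thiophene ring and is triply bonded to N2, which in turn holds O7; N2 bears the formal positive charge and O7 the formal negative one. The reaction as drawn is `c1csc([C:8]#[N+:2][O-:7])c1.CO/[CH:3]=[CH:9]/C>>CO[C@@H:3]1[C:8](c2cccs2)=[N:2][O:7][C@H:9]1C`. The step drawn here, read from left to right, is a 1,3-dipolar cycloaddition of a nitrile oxide to an alkene.

Reading the two sides against each other, C8-C3 and O7-C9 are the two new bonds. C3-C9 drops to a single bond, and C8-N2 is drawn as a double bond in the product. The product ring has five atoms: C3, C8, N2, O7 and C9.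

The saddle point of this step and the minima on both sides were optimised at B3LYP-D3(BJ)/def2-SVP, and at the saddle point the reacting atoms form a ring of five atoms. Every other level here is a single point on those geometries. How high does the saddle point stand at the level of its own geometry? What number does each of the other levels assign to it, and how far apart are these numbers?

Unless the sentence names something else, read every energy as electronic energy at B3LYP-D3(BJ)/def2-SVP in the gas phase and every barrier as measured from the separated molecules. The optimised structures give a barrier of 10.9 kcal/mol at B3LYP-D3(BJ)/def2-SVP in the gas phase, in electronic energy, above the separated molecules. A first single point on those geometries yields a barrier of 14.6 kcal/mol at M06-2X/6-31G(d)//B3LYP-D3(BJ)/def2-SVP in the gas phase, in electronic energy, above the separated molecules. A second single point on them yields a barrier of 14.1 kcal/mol at PBE0-D3(BJ)/def2-TZVP//B3LYP-D3(BJ)/def2-SVP in the gas phase, in electronic energy, above the separated molecules.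

What, then, of the product side of the step? For the optimised structures, the calculation assigns a reaction energy of -41.4 kcal/mol at B3LYP-D3(BJ)/def2-SVP in the gas phase, in electronic energy, between the separate, relaxed molecules of the two sides. The first single point assigns a reaction energy of -52.3 kcal/mol at M06-2X/6-31G(d)//B3LYP-D3(BJ)/def2-SVP in the gas phase, in electronic energy, between the separate, relaxed molecules of the two sides. The second assigns a reaction energy of -44.9 kcal/mol at PBE0-D3(BJ)/def2-TZVP//B3LYP-D3(BJ)/def2-SVP in the gas phase, in electronic energy, between the separate, relaxed molecules of the two sides.

The shifts remain, each taken against the level of the geometry. For the first single point, from B3LYP-D3(BJ)/def2-SVP to M06-2X/6-31G(d)//B3LYP-D3(BJ)/def2-SVP the barrier, counted from the separated molecules, rises by 3.7 kcal/mol; both barriers are in electronic energy in the gas phase. For the second, from B3LYP-D3(BJ)/def2-SVP to PBE0-D3(BJ)/def2-TZVP//B3LYP-D3(BJ)/def2-SVP the barrier, counted from the separated molecules, rises by 3.2 kcal/mol; both barriers are in electronic energy in the gas phase.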